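`C[SiH:4](C)[O:7]/[CH:1]=[CH:6]\[CH:8]=[N:2]\c1ccccc1>>C[SiH:4](C)[N:2](c1ccccc1)/[CH:8]=[CH:6]\[CH:1]=[O:7]`

`C[SiH:4](C)[O:7]/[CH:1]=[CH:6]\[CH:8]=[N:2]\c1ccc(C#N)cc1>>C[SiH:4](C)[N:2](c1ccc(C#N)cc1)/[CH:8]=[CH:6]\[CH:1]=[O:7]`

Taken from left to right as drawn, each of the two reactions is a 1,5-shift of a silyl group from oxygen to nitrogen.

The single change between the two structures is a cyano group: the phenyl member has a bare phenyl ring, and the 4-cyanophenyl member has a cyano group on that ring. In both members the ring is bonded to N2, on the left-hand side and on the right-hand side. N2 is an atom whose bonds change, and the ring carbon attached to it stands next to such an atom. The cyano group sits on the ring carbon para to that one, three ring bonds further off.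

The left-hand side of each reaction is an open chain running O7, C1, C6, C8, N2, with a dimethylsilyl group on O7. Its double bonds are C6-C1 and N2-C8, which makes one end of the chain a silyl enol ether and the other an imine. On the right-hand side the dimethylsilyl group stands on N2, and O7 is the aldehyde oxygen on C1. The right-hand side has the N2-Si4 bond, which is absent on the left-hand side, and the O7-Si4 bond is gone. On the right-hand side C1-O7 and C8-C6 are double bonds, while C6-C1 and N2-C8 are single bonds. N2 there carries three single bonds: to Si4, to C8 and to the ring.

Both reaction energies are defined alike: the difference between the reactant and the product, each at its lowest located minimum, with the left-hand side subtracted; only the kind of energy changes; level and medium stay B3LYP-D3(BJ)/def2-SVP and the gas phase; the four numbers rest on the structures optimised at B3LYP-D3(BJ)/def2-SVP, on which the harmonic frequencies are computed at the same level; two reaction energies within 1.0 kcal/mol of each other are too close to call; otherwise the more negative one is named as the lower; in the free energies the temperature is 298.15 K and each molecule is an ideal gas at 1 atm.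

The phenyl member has a reaction energy of 1.7 kcal/mol in electronic energy, the 4-cyanophenyl member one of 3.3 kcal/mol; the difference comes to 1.6 kcal/mol, and the lower value belongs to the phenyl member.

In free energy, 3.0 kcal/mol is computed as the reaction energy of the phenyl member, 4.8 kcal/mol as that of the 4-cyanophenyl member: the phenyl member is lower in reaction energy by 1.8 kcal/mol.

The 4-cyanophenyl member's reaction energy less the phenyl member's equals the energy of an exchange on paper, in which the 4-cyanophenyl member's reaction runs forwards and the phenyl member's backwards.

The phenyl member's reaction energy shifts by +1.3 kcal/mol between electronic energy and free energy; the 4-cyanophenyl member's shifts by +1.5 kcal/mol; the difference was +1.6 kcal/mol and becomes +1.8 kcal/mol: a change of 0.2 kcal/mol.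

The count for this class covers 32 pairs built from 35 reactions: one reaction energy shifts by 1.3 kcal/mol and a pair's difference by 0.2 kcal/mol (median sizes); in eight pairs out of ten the difference changes by 0.6 kcal/mol at most; ranking is possible in electronic energy for 20 pairs: in free energy the ranking comes out the same in 17, opposite in none, too close to call in 3; this pair was itself counted for the class.

In the case of one more pair from this class, no correction is applied: the difference in electronic energy is taken over in free energy, and eight times out of ten that misses by 0.6 kcal/mol or less; the ranking is kept in 17 of 20 ranked pairs; a difference changes by 0.2 kcal/mol in the median, a reaction energy on its own shifts by 1.3 kcal/mol: at least twice as much; the accuracy of the harmonic treatment is not what these counts test.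

The rule, applied to this pair, misses by 0.2 kcal/mol, within the 0.6 kcal/mol allowed; and the phenyl member keeps the lower reaction energy from electronic energy to free energy.

How often such an estimate holds was counted on some computed cases of the class; for further cases it may hold less often.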